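The forecaster could see the two drawn structures, the list of bonds that change, and the level and medium that were asked for; it saw no energy and no geometry of the path. The reactant is `C[C@:3]12C[C@H:6]1C(=O)O2`, a bicyclic lactone in which C3 and C6 share a three-membered carbon ring. C3 carries the methyl group and the ring oxygen, while C6 carries H6 and is joined to the carbonyl carbon. The product is `C[C@H:3]1C[C+:6]=C([O-])O1`, a five-membered ring. In this step C3-C6 breaks, C6-H6 breaks and C3-H6 forms. C3, C6 and H6 are the three reacting atoms, so the transition state contains a ring of three atoms. As drawn, C6 ends with a formal positive charge and a double bond to the former carbonyl carbon, whose exocyclic oxygen bears the negative charge.

The forecaster pictured the product as a carbonyl-stabilised carbene held inside the lactone ring. It reasoned that the reverse step would be the insertion of this divalent carbon into the bond between C3 and H6, and that such an insertion should need very little activation. The forecaster concluded that the forward step would be strongly uphill, so that the forward barrier should lie close to the reaction energy. It expected the opening of the small ring and the neighbouring carbonyl and ring oxygen to reduce the cost somewhat, but it thought that the loss of a carbon-carbon bond would still dominate. The forecaster inferred that the transition state should come late on the forward path. It expected C3-C6 to be essentially gone there. It expected C6-H6 to be stretched but not yet broken, with H6 expected within bonding distance of C3.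

The geometry comes before the energy. At the outset the calculation gives C3-C6 measuring 1.51 Å at the reactant end of the path and C6-H6 measuring 1.09 Å. At the saddle point it gives lengths of 1.21 Å for C3-H6 and 1.51 Å for C6-H6 and 1.86 Å for C3-C6 at the transition state. For the electronic side, charges are IAO charges and bond orders are Wiberg bond orders in the IAO basis. The calculation gives a bond order of 0.59 for C3-H6 at the transition state, a bond order of 0.30 for C6-H6 and a bond order of 0.39 for C3-C6. As a summary of these changes, on average the three forming and breaking bonds stand at 64% of their change in bond order. According to the calculation, the path has a single stage.

For the energies, what follows is electronic energy at B3LYP-D3(BJ)/def2-SVP in the gas phase wherever nothing else is named, with each barrier counted from the minimum at the reactant end of the path. The calculation gives a barrier of 67.2 kcal/mol in electronic energy above the minimum at the reactant end of the path at B3LYP-D3(BJ)/def2-SVP in the gas phase. For the whole step it gives a reaction energy of 50.9 kcal/mol in electronic energy between the minima at the two ends of the path at B3LYP-D3(BJ)/def2-SVP in the gas phase. At this level the barrier lies further above the reaction energy than the forecaster expected, so the reverse insertion needs more activation than was guessed.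

The verdicts go guess by guess. On the height of the climb, the blind forecast of 60.0 kcal/mol for the barrier in electronic energy above the minimum at the reactant end of the path at B3LYP-D3(BJ)/def2-SVP in the gas phase came out 7.2 kcal/mol too low. On the place of the saddle point along the path, the blind forecast that the transition state would be late holds: the transition state is late. On the bond from C6 to the migrating hydrogen, the blind forecast of 1.50 Å for C6-H6 at the transition state came out 0.01 Å too short, which counts as a hit. On the ring bond, the forecast of 2.20 Å for C3-C6 came out 0.34 Å too long.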